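How high is the barrier in this step? Before any energy, the drawing comes first, and its left side holds two molecules, an aryl iodide and a copper complex: `CC(C)N(C)C(=O)n1cnc(S(=O)(=O)c2cc[c:1]([I:3])cc2)n1.[Cu:2]<-1(<-[NH](C)CC[NH:4]1C)[N:6]1C(CCC1)=[O:5]>>[Cu:2]<-1(<-[NH:4](C)CC[NH]1C)([c:1]1ccc(cc1)S(=O)(c1nn(C(N(C)C(C)C)=O)cn1)=O)([N:6]1C(CCC1)=[O:5])[I:3]`

The step is the cleavage of an aryl-halogen bond at a neutral copper complex, an oxidative addition. At the start Cu2 bears dimethylethylenediamine and a deprotonated pyrrolidinone. The diamine holds copper through both of its nitrogens, each of which carries a methyl group, and an ethylene bridge links them. The pyrrolidinone is attached to copper through its ring nitrogen, N6, and O5 is the carbonyl oxygen on the ring carbon next to N6. H4 sits on a diamine nitrogen and O5 on the other ligand, a pair of atoms worth watching. OrbMol v2 (a neural network potential) supplied both energies and geometries.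

The aryl iodide is a benzene ring with I3 on C1 and a sulfonyl group on the ring carbon opposite C1. The sulfur links on to a triazole ring, and a ring nitrogen of the triazole bears a carbonyl group that ends in a nitrogen with a methyl and an isopropyl group. That whole chain stays unlabelled, and my attention stays on the named atoms. As the drawing has it, Cu2-C1 and Cu2-I3 form, and C1-I3 breaks. On the right of the drawing, copper holds the aryl carbon, the iodine, both diamine nitrogens and N6 at once.

What does the drawing leave open? Do the partners start as separate molecules or as one complex, and is the aryl iodide already on copper? Which spin state goes with this copper? How far has C1-I3 stretched by the saddle point, and how far along are the new copper contacts there? Does the contact between H4 and O5 survive the step? How far apart do the two minima lie in energy?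

The two molecules form one complex at the start. The aryl halide is not yet bound to Cu2 at the start, and its approach is part of the climb. The complex was taken as a singlet throughout.

Now the geometry, starting from the aryl carbon. At the transition state C1-I3 reads 2.44 Å; it is 2.09 Å in the first minimum and 2.98 Å in the second minimum. Cu2-C1 is 2.01 Å in the transition state and 1.91 Å in the second minimum. Cu2-I3 is 2.49 Å at the transition state and 2.48 Å in the second minimum. At the saddle point the angle C1-Cu2-I3 is 65°, in the second minimum 84°. The angle N6-Cu2-C1 is 92° at the saddle point and 84° in the second minimum. At the transition state Cu2-N6 is 1.98 Å, in the second minimum 1.94 Å. H4···O5 passes from 2.0 Å through 1.9 Å in the transition structure to 2.0 Å.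

Then the energies. OrbMol v2 was fitted to ωB97M-V/def2-TZVPD; a small network taught at that level on like steps corrected the electronic energies. Zero-point energy is left out of the electronic energies. The scale is gas-phase electronic energy, from the starting minimum. The path takes a climb of 11.4 kcal/mol to the saddle point. Only one starting conformer and arrangement of the partners was followed. The second minimum sits 8.7 kcal/mol above the first. The profile also holds a return barrier of 2.7 kcal/mol. In one direction, forward or back, the barrier lies near the method's error. One nitrogen of the chelating ligand is held only loosely by copper once this step has ended.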